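`CC[C:6]#[N+:1][O-:3].O=C/[CH:4]=[CH:9]/C(F)(F)F`

Five atoms carry all the change in this step: C6, N1 and O3 of `CC[C:6]#[N+:1][O-:3]`, and C4 and C9 of `O=C/[CH:4]=[CH:9]/C(F)(F)F`. At the saddle point these reacting atoms form a ring of five, and the aldehyde's carbonyl group there is s-trans to the reacting C4-C9 double bond.

Read the drawn structures and the bookkeeping is plain. C6 bears the ethyl group and is triply bonded to N1, which carries the formal positive charge, while O3 carries the negative one. C4 bears the aldehyde group, and C9 bears the trifluoromethyl group. C6-C4 forms and O3-C9 forms, two new bonds in the same step. C6-N1 drops to a double bond, and C4-C9 drops to a single bond. What comes out is `CC[C:6]1=[N:1][O:3][C@H:9](C(F)(F)F)[C@H:4]1C=O`, with the aldehyde on C4 next to the ethyl-bearing C6 and the trifluoromethyl group on C9 next to O3.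

The saddle point and the minima on both sides were optimised at B3LYP-D3(BJ)/def2-SVP, and every other level named below is a single point on those structures. How high is the climb for two molecules that must close two bonds at once? How far does the answer differ with the level that is asked? On conventions, what follows is electronic energy at B3LYP-D3(BJ)/def2-SVP in the gas phase wherever nothing else is named, with each barrier counted from the separated molecules.

For the geometry's own level the result is a 2.8 kcal/mol barrier in electronic energy above the separated molecules at B3LYP-D3(BJ)/def2-SVP in the gas phase. Keeping to the same family of names, the next entry is a 1.6 kcal/mol barrier in electronic energy above the separated molecules at B3LYP-D3(BJ)/6-31G(d)//B3LYP-D3(BJ)/def2-SVP in the gas phase. Then comes a 5.6 kcal/mol barrier in electronic energy above the separated molecules at PBE0-D3(BJ)/def2-TZVP//B3LYP-D3(BJ)/def2-SVP in the gas phase. The remaining pair of names starts with a 6.3 kcal/mol barrier in electronic energy above the separated molecules at ωB97X-D/def2-SVP//B3LYP-D3(BJ)/def2-SVP in the gas phase. It ends with a 7.0 kcal/mol barrier in electronic energy above the separated molecules at ωB97M-V/def2-TZVP//B3LYP-D3(BJ)/def2-SVP in the gas phase.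

What does closing the ring give back? The geometry's own level has a -41.1 kcal/mol reaction energy in electronic energy between the separate, relaxed molecules of the two sides at B3LYP-D3(BJ)/def2-SVP in the gas phase. Beside it stands a -43.7 kcal/mol reaction energy in electronic energy between the separate, relaxed molecules of the two sides at B3LYP-D3(BJ)/6-31G(d)//B3LYP-D3(BJ)/def2-SVP in the gas phase. After that we have a -44.0 kcal/mol reaction energy in electronic energy between the separate, relaxed molecules of the two sides at PBE0-D3(BJ)/def2-TZVP//B3LYP-D3(BJ)/def2-SVP in the gas phase. Computed next is a -47.8 kcal/mol reaction energy in electronic energy between the separate, relaxed molecules of the two sides at ωB97X-D/def2-SVP//B3LYP-D3(BJ)/def2-SVP in the gas phase. The list closes with a -47.3 kcal/mol reaction energy in electronic energy between the separate, relaxed molecules of the two sides at ωB97M-V/def2-TZVP//B3LYP-D3(BJ)/def2-SVP in the gas phase.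

Now the shifts in the barrier, in the same order of levels. Set against B3LYP-D3(BJ)/def2-SVP, B3LYP-D3(BJ)/6-31G(d)//B3LYP-D3(BJ)/def2-SVP lowers the barrier, counted from the separated molecules, by 1.2 kcal/mol, both in electronic energy in the gas phase. Set against B3LYP-D3(BJ)/def2-SVP, PBE0-D3(BJ)/def2-TZVP//B3LYP-D3(BJ)/def2-SVP raises the barrier, counted from the separated molecules, by 2.8 kcal/mol, both in electronic energy in the gas phase. Set against B3LYP-D3(BJ)/def2-SVP, ωB97X-D/def2-SVP//B3LYP-D3(BJ)/def2-SVP raises the barrier, counted from the separated molecules, by 3.5 kcal/mol, both in electronic energy in the gas phase. Set against B3LYP-D3(BJ)/def2-SVP, ωB97M-V/def2-TZVP//B3LYP-D3(BJ)/def2-SVP raises the barrier, counted from the separated molecules, by 4.2 kcal/mol, both in electronic energy in the gas phase.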